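Read from the drawing, the step is `CC/[CH:9]=[N+:2](/C)[O-:6].[CH2:5]=[S:7]>>CC[C@@H:9]1[N:2](C)[O:6][CH2:5][S:7]1`. As drawn, from left to right, this step is a 1,3-dipolar cycloaddition of a nitrone to a thiocarbonyl group. In the nitrone `CC/[CH:9]=[N+:2](/C)[O-:6]`, C9 bears an ethyl group and one hydrogen, and N2 bears a methyl group; N2 carries the formal positive charge and O6 the formal negative one. The partner `[CH2:5]=[S:7]` has two hydrogens on C5 and a double bond from C5 to S7. The product side holds one molecule, `CC[C@@H:9]1[N:2](C)[O:6][CH2:5][S:7]1`. Two bonds form: C9-S7 joins the nitrone carbon to sulfur, and O6-C5 joins the nitrone oxygen to the methylene carbon. C9-N2 drops to a single bond, and S7-C5 drops to a single bond. No pair of atoms bonded in the reactants comes apart. The formal charges of the nitrone are absent from the product as drawn. The new ring has five members: sulfur, oxygen, nitrogen and two carbons. C9 is drawn in the product as a stereocentre of one configuration, and the nitrone as drawn has no stereocentre.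

The class is one in which two molecules become one; both reaction energies are taken between the separate, relaxed molecules of the two sides, the reactant side's energy being taken off the product side's; the geometries, the harmonic frequencies and the energies all come from one level, B3LYP-D3(BJ)/def2-SVP in the gas phase. This step's reaction energy is -32.1 kcal/mol in electronic energy and -27.9 kcal/mol with zero-point energy: a correction of +4.2 kcal/mol. Every vibration keeps some energy even at absolute zero, its zero-point energy; where two molecules join, part of their translation and rotation turns into new vibrations, which add to the product side's zero-point energy. Taking every class together, over 22,029 computed steps in which two molecules become one, none larger than 28 non-hydrogen atoms, +4.5 kcal/mol is the median correction, and from +3.4 kcal/mol to +5.6 kcal/mol lie four in five; for a step whose class is not counted, that gives: electronic reaction energy plus 4.5 kcal/mol, margin 1.1 kcal/mol. That count is mostly of cycloadditions, though, and a whole class of any kind can lie outside its margin. For the 40 steps counted in this class alone the correction has a median of +3.5 kcal/mol and spans +2.9 kcal/mol to +4.0 kcal/mol in four cases of five; the step told here stands over that range. The finer rule puts the reaction energy with zero-point energy of a further step of the class at its electronic reaction energy plus 3.5 kcal/mol, margin 0.6 kcal/mol, that range's farthest reach from its median; the margins told here describe the correction's spread, not the reaction energy's accuracy. Here the rule by the count of molecules yields -27.6 kcal/mol and the calculation -27.9 kcal/mol: a gap of 0.3 kcal/mol, inside that rule's margin of 1.1 kcal/mol. By the class's rule the estimate is -32.1 kcal/mol plus 3.5 kcal/mol, or -28.6 kcal/mol: a gap of 0.7 kcal/mol to the computed -27.9 kcal/mol, outside that rule's margin of 0.6 kcal/mol; the nearer estimate is the coarser one.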